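Which groups sit on the reacting atoms of `[CH2:3]=[N+:9]=[N-:4].CC(C)[C:5]1=[CH:1]CCC1>>CC(C)[C@:5]12CCC[C@H:1]1[CH2:3][N:9]=[N:4]2`? The isopropyl group sits on C5, which bears no hydrogen, and its ring neighbour C1 carries one hydrogen. In the other molecule, C3 is a methylene end joined to N9, which bears a formal positive charge, and N4 is the terminal nitrogen with a formal negative charge. Two bonds form, C3-C1 and N4-C5. C1-C5 drops to a single bond, and C3-N9 drops to a single bond. At the transition state the reacting atoms form a ring of five atoms.

The step drawn here, read from left to right, is a 1,3-dipolar cycloaddition of a diazo compound to an alkene.

How hard should the climb be, and how much should the step release? The forecaster reasoned that additions of this dipole to an alkene with only alkyl groups should be sluggish. It expected a wide frontier orbital gap. It also expected the isopropyl group and the ring methylenes at C5 to raise the barrier further. The forecaster reasoned that the quaternary carbon formed at C5 should add to that cost. The forecaster argued that two new sigma bonds in place of the pi bonds should release a great deal of energy. The forecaster judged that fusion onto the ring should cost a small amount, and that the quaternary centre should reduce the release slightly.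

How high is the barrier, then? Unless something else is named, barriers are counted from the separated molecules and given in electronic energy, in the gas phase, at ωB97M-V/def2-TZVP//B3LYP-D3(BJ)/def2-SVP. The calculation arrives at a barrier of 18.2 kcal/mol in electronic energy above the separated molecules at ωB97M-V/def2-TZVP//B3LYP-D3(BJ)/def2-SVP in the gas phase. The blind forecast of 20.0 kcal/mol for the barrier in electronic energy above the separated molecules at ωB97M-V/def2-TZVP//B3LYP-D3(BJ)/def2-SVP in the gas phase was 1.8 kcal/mol too high, which counts as a hit.

What becomes of that number as the kind of energy changes? The first correction brings a barrier of 20.0 kcal/mol in electronic energy with zero-point energy above the separated molecules at ωB97M-V/def2-TZVP//B3LYP-D3(BJ)/def2-SVP in the gas phase. Next comes a barrier of 19.0 kcal/mol in enthalpy above the separated molecules at ωB97M-V/def2-TZVP//B3LYP-D3(BJ)/def2-SVP in the gas phase. The step to free energy brings a barrier of 31.9 kcal/mol in free energy (harmonic, 1 atm) above the separated molecules at ωB97M-V/def2-TZVP//B3LYP-D3(BJ)/def2-SVP in the gas phase. The treatment of the low modes then leaves a barrier of 32.1 kcal/mol in free energy (low modes after Grimme, 1 atm) above the separated molecules at ωB97M-V/def2-TZVP//B3LYP-D3(BJ)/def2-SVP in the gas phase.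

What does the standard state do? The standard state is the reference concentration or pressure at which a free energy is counted, and for dissolved molecules it is a fixed molar concentration. The harmonic treatment now gives a barrier of 30.0 kcal/mol in free energy (harmonic, 1 M) above the separated molecules at ωB97M-V/def2-TZVP//B3LYP-D3(BJ)/def2-SVP in the gas phase. The other treatment gives a barrier of 30.2 kcal/mol in free energy (low modes after Grimme, 1 M) above the separated molecules at ωB97M-V/def2-TZVP//B3LYP-D3(BJ)/def2-SVP in the gas phase.

What do other levels give on the same geometries? Level after level on the same structures (the saddle point and the minima on both sides, from B3LYP-D3(BJ)/def2-SVP), the barrier in electronic energy above the separated molecules in the gas phase reads 13.9 kcal/mol at B3LYP-D3(BJ)/def2-SVP, 13.6 kcal/mol at PBE0-D3(BJ)/def2-SVP, 16.1 kcal/mol at PBE0-D3(BJ)/def2-TZVP, 17.1 kcal/mol at ωB97X-D/def2-SVP and 18.2 kcal/mol at ωB97M-V/def2-TZVP. Each can be set against the level of the geometries. In electronic energy in the gas phase, the change from B3LYP-D3(BJ)/def2-SVP to PBE0-D3(BJ)/def2-SVP//B3LYP-D3(BJ)/def2-SVP moves the barrier, counted from the separated molecules, by 0.3 kcal/mol: the two values count as about the same. Next, in electronic energy in the gas phase, the change from B3LYP-D3(BJ)/def2-SVP to PBE0-D3(BJ)/def2-TZVP//B3LYP-D3(BJ)/def2-SVP raises the barrier, counted from the separated molecules, by 2.2 kcal/mol. Then, in electronic energy in the gas phase, the change from B3LYP-D3(BJ)/def2-SVP to ωB97X-D/def2-SVP//B3LYP-D3(BJ)/def2-SVP raises the barrier, counted from the separated molecules, by 3.2 kcal/mol.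

And the surrounding medium? Four continuum treatments come last. To begin with, the barrier, counted from the separated molecules, moves by 0.9 kcal/mol on the way from the gas phase into a conductor-like polarizable continuum model of acetonitrile, at B3LYP-D3(BJ)/def2-SVP, in electronic energy: the two values count as about the same. Next, the barrier, counted from the separated molecules, moves by 0.3 kcal/mol on the way from the gas phase into the SMD (solvation model based on density) continuum model of acetonitrile, at B3LYP-D3(BJ)/def2-SVP, in electronic energy: the two values count as about the same. Then, the barrier, counted from the separated molecules, moves by 0.6 kcal/mol on the way from the gas phase into a conductor-like polarizable continuum model of toluene, at B3LYP-D3(BJ)/def2-SVP, in electronic energy: the two values count as about the same. Finally, the barrier, counted from the separated molecules, moves by 0.2 kcal/mol on the way from the gas phase into the SMD (solvation model based on density) continuum model of toluene, at B3LYP-D3(BJ)/def2-SVP, in electronic energy: the two values count as about the same.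

Where does the step lead? The step shows a reaction energy that comes to -30.4 kcal/mol in electronic energy between the minima at the two ends of the path at B3LYP-D3(BJ)/def2-SVP in the gas phase. It reaches a reaction energy that comes to -37.1 kcal/mol in electronic energy between the minima at the two ends of the path at ωB97M-V/def2-TZVP//B3LYP-D3(BJ)/def2-SVP in the gas phase. It carries a reaction energy that comes to -41.9 kcal/mol in electronic energy between the separate, relaxed molecules of the two sides at ωB97M-V/def2-TZVP//B3LYP-D3(BJ)/def2-SVP in the gas phase. The blind forecast of -30.0 kcal/mol for the reaction energy in electronic energy between the separate, relaxed molecules of the two sides at ωB97M-V/def2-TZVP//B3LYP-D3(BJ)/def2-SVP in the gas phase was 11.9 kcal/mol too high.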